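The question is how high the barrier lies and what the transition state looks like in the step `C[C:2](=[O:9])[C:10](C(F)(F)F)=[C:3]=[O:6].C[C:4]#[CH:8]>>C[c:2]1[o:9][cH:8][c:4](C)[c:3](=[O:6])[c:10]1C(F)(F)F`.

The forecaster could see the structures, the bonds that change, the level and the medium, and it could see no number from the calculation. As drawn, from left to right, this step is a [4+2] cycloaddition of an alpha-oxoketene with an alkyne to a 4H-pyran-4-one. Partner A is `C[C:2](=[O:9])[C:10](=[C:3]=[O:6])C(F)(F)F`, which bears C2, C3, O6, O9 and C10, and partner B is `[CH:8]#[C:4]C`, which bears C4 and C8. The drawing can be read atom by atom. C2 bears a methyl group and the carbonyl oxygen O9. C10 bears the trifluoromethyl group and links C2 to C3. C3 is the central ketene carbon and carries O6. In the alkyne, C4 bears the methyl group and C8 bears the hydrogen. Two bonds form: O9-C8 and C3-C4. As drawn, C2-C10 rises to a double bond, O9-C2 drops to a single bond, C10-C3 drops to a single bond and C8-C4 drops from a triple to a double bond. The product ring has six members.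

The forecaster reasoned that the trifluoromethyl group and the neighbouring carbonyl would make C3 strongly electrophilic. The alkyne was expected to begin by donating into C3. The forecaster therefore expected C3-C4 to be clearly closer to a bond than O9-C8, with the oxygen only beginning to lean toward C8. It thought an alkyne should be a poorer partner than an alkene, and that the activated ketene should bring the barrier down. The forecaster judged the step strongly exothermic, and it concluded that the transition state should be early.

How high is the barrier? What follows is enthalpy at ωB97M-V/def2-TZVP on geometries from B3LYP-D3(BJ)/def2-SVP in the gas phase wherever nothing else is named, with each barrier counted from the separated molecules. Across the methods tried, keeping the structures of the saddle point and of the minima on both sides as B3LYP-D3(BJ)/def2-SVP gave them, the barrier in enthalpy above the separated molecules in the gas phase is 17.0 kcal/mol at B3LYP-D3(BJ)/def2-SVP, 23.8 kcal/mol at M06-2X/6-311+G(d,p), 20.8 kcal/mol at M06-2X/6-31G(d), 25.4 kcal/mol at M06-2X/def2-TZVP and 24.4 kcal/mol at ωB97M-V/def2-TZVP. Against that final figure, the blind forecast of 23.0 kcal/mol for the barrier in enthalpy above the separated molecules at ωB97M-V/def2-TZVP//B3LYP-D3(BJ)/def2-SVP in the gas phase lies 1.4 kcal/mol under the calculated value and counts as a hit. The step as a whole comes with a reaction energy of -51.1 kcal/mol in enthalpy between the separate, relaxed molecules of the two sides at ωB97M-V/def2-TZVP//B3LYP-D3(BJ)/def2-SVP in the gas phase. A further check on the barrier concerns the surrounding medium. Going from the gas phase to the SMD (solvation model based on density) continuum model of toluene at B3LYP-D3(BJ)/def2-SVP, in electronic energy, raises the barrier, counted from the separated molecules, by 1.4 kcal/mol, and going from the gas phase to the SMD (solvation model based on density) continuum model of acetonitrile at B3LYP-D3(BJ)/def2-SVP, in electronic energy, raises the barrier, counted from the separated molecules, by 2.1 kcal/mol.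

What do the orbitals of the two molecules look like? Partner A has the HOMO of partner A at -7.6 eV at B3LYP-D3(BJ)/def2-SVP and the LUMO of partner A at -2.3 eV at B3LYP-D3(BJ)/def2-SVP. Partner B has the HOMO of partner B at -7.3 eV at B3LYP-D3(BJ)/def2-SVP and the LUMO of partner B at 1.3 eV at B3LYP-D3(BJ)/def2-SVP. The gap from the HOMO of partner B to the LUMO of partner A at B3LYP-D3(BJ)/def2-SVP, 5.0 eV, is smaller than the gap from the HOMO of partner A to the LUMO of partner B at B3LYP-D3(BJ)/def2-SVP, 8.9 eV.

How does charge move between them? By bond order is meant the Wiberg bond order in the IAO basis, by charge the IAO charge, at B3LYP-D3(BJ)/def2-SVP. Between the two partners, partner B has given up 0.19 e of charge at the transition state, and partner A has taken up 0.19 e of charge at the transition state. Among the atoms, the calculation shows C8 with a charge of -0.25 e at the reactant end of the path and C8 with a charge of -0.06 e at the transition state. The central ketene carbon appears as C3 with a charge of 0.53 e at the reactant end of the path and C3 with a charge of 0.43 e at the transition state.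

How long are the two new contacts? For the carbon-carbon contact, the optimised structure has C3-C4 at 2.05 Å. The forecast of 2.15 Å for C3-C4 is 0.10 Å longer than the calculated value and counts as a hit. The carbon-oxygen contact stands with O9-C8 at 2.19 Å. The forecast of 2.60 Å for O9-C8 is 0.41 Å longer than the calculated value. The finished ring has C3-C4 at 1.48 Å at the product end of the path and O9-C8 at 1.36 Å.

How far have the bonds come? The same optimised structure shows a bond order of 0.36 for C3-C4 at the transition state and a bond order of 0.19 for O9-C8. Inside partner A, the chain of atoms has a bond order of 1.17 for C2-C10 and a bond order of 1.36 for C10-C3. The two oxygens are attached through a bond order of 1.63 for O9-C2 and a bond order of 1.97 for C3-O6. The alkyne unit shows a bond order of 2.44 for C8-C4. C3-C4 has covered 34% of the way to its product bond order, and O9-C8 has covered 18% of the way to its product bond order. Along the path the bonds change in one stage, and the calculation assigns a synchronicity of 0.69 at the transition state. On average the two forming bonds stand at 26% of their change in bond order at the transition state. On the place of the saddle point along the path, the blind forecast that the transition state would be early holds: the saddle point is early.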